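Look at the drawn reaction with me, and start with the groups: `C[C:7](C)=[N+:1]=[N-:6].C[C:3]#[C:2]C(F)F>>C[C:7]1(C)[N:1]=[N:6][C:3](C)=[C:2]1C(F)F`. On the left, C7 carries two methyl groups and stands next to N1, which bears the positive formal charge. N6, at the end of that chain, bears the negative one. In the other molecule, C3 carries a methyl group and C2 carries a difluoromethyl group, and C2-C3 is drawn as a triple bond.

What changes from left to right? Two bonds form, C7-C2 and N6-C3. So C7, with its two methyl groups, ends up next to C2 with its difluoromethyl group, while N6 ends up next to C3 with its methyl group. C7-N1 drops to a single bond, and C2-C3 is drawn as a double bond on the right. In the product as drawn, C7, N1, N6, C3 and C2 make a ring of five atoms. As drawn, from left to right, this step is a 1,3-dipolar cycloaddition of a diazo compound to an alkyne.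

Now, where do your energies come from? The saddle point and the minima on both sides were optimised at B3LYP-D3(BJ)/def2-SVP in the gas phase. Every other level you will meet here is a single point on those geometries. That leaves two open questions. How high is the barrier at the geometry's own level? And how far from that value does each single point lie?

Here the level is B3LYP-D3(BJ)/def2-SVP in the gas phase, energies are told in electronic energy and a barrier is measured from the complex of the two partners, save where something else is named. The calculation gives a 14.0 kcal/mol barrier in electronic energy above the complex of the two partners at B3LYP-D3(BJ)/def2-SVP in the gas phase. What about the single points? The first of them yields a 13.2 kcal/mol barrier in electronic energy above the complex of the two partners at B3LYP-D3(BJ)/6-31G(d)//B3LYP-D3(BJ)/def2-SVP in the gas phase. With the second you arrive at a 14.5 kcal/mol barrier in electronic energy above the complex of the two partners at B3LYP-D3(BJ)/def2-TZVP//B3LYP-D3(BJ)/def2-SVP in the gas phase. The third brings a 15.3 kcal/mol barrier in electronic energy above the complex of the two partners at M06-2X/def2-TZVP//B3LYP-D3(BJ)/def2-SVP in the gas phase. And the fourth? It returns a 14.5 kcal/mol barrier in electronic energy above the complex of the two partners at ωB97M-V/def2-TZVP//B3LYP-D3(BJ)/def2-SVP in the gas phase.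

Now turn to the two ends of the path, and keep the same sequence. The geometry's own level has a reaction energy that comes to -50.7 kcal/mol in electronic energy between the minima at the two ends of the path at B3LYP-D3(BJ)/def2-SVP in the gas phase. The first single point comes with a reaction energy that comes to -53.4 kcal/mol in electronic energy between the minima at the two ends of the path at B3LYP-D3(BJ)/6-31G(d)//B3LYP-D3(BJ)/def2-SVP in the gas phase. The second has a reaction energy that comes to -48.0 kcal/mol in electronic energy between the minima at the two ends of the path at B3LYP-D3(BJ)/def2-TZVP//B3LYP-D3(BJ)/def2-SVP in the gas phase. The third stands at a reaction energy that comes to -53.2 kcal/mol in electronic energy between the minima at the two ends of the path at M06-2X/def2-TZVP//B3LYP-D3(BJ)/def2-SVP in the gas phase. The fourth shows a reaction energy that comes to -57.9 kcal/mol in electronic energy between the minima at the two ends of the path at ωB97M-V/def2-TZVP//B3LYP-D3(BJ)/def2-SVP in the gas phase.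

Back to the barrier, then, and to your second question: what does each single point do to it? Take them in the same sequence once more. For the first, in electronic energy in the gas phase, the change from B3LYP-D3(BJ)/def2-SVP to B3LYP-D3(BJ)/6-31G(d)//B3LYP-D3(BJ)/def2-SVP moves the barrier, counted from the complex of the two partners, by 0.8 kcal/mol: the two values count as about the same. For the second, in electronic energy in the gas phase, the change from B3LYP-D3(BJ)/def2-SVP to B3LYP-D3(BJ)/def2-TZVP//B3LYP-D3(BJ)/def2-SVP moves the barrier, counted from the complex of the two partners, by 0.5 kcal/mol: the two values count as about the same. On to the third: in electronic energy in the gas phase, the change from B3LYP-D3(BJ)/def2-SVP to M06-2X/def2-TZVP//B3LYP-D3(BJ)/def2-SVP raises the barrier, counted from the complex of the two partners, by 1.3 kcal/mol. And for the fourth, in electronic energy in the gas phase, the change from B3LYP-D3(BJ)/def2-SVP to ωB97M-V/def2-TZVP//B3LYP-D3(BJ)/def2-SVP moves the barrier, counted from the complex of the two partners, by 0.5 kcal/mol: the two values count as about the same.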